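How high is the barrier of the step `c1(cc2c(C[C@@H](CO2)c2[c:7]([cH:3][c:1]3c(c2)OCO3)O)cc1O)OC.[CH3:8]>>O1C2=CC([C@H]3Cc4c(cc(OC)c(c4)O)OC3)=[C:7]([C@@H:3]([CH3:8])[C:1]2OC1)O`, and how long is C3-C8 at its transition state?

Seeing the structures, the forecaster pictured C3 as a hydrogen-bearing ring carbon between two oxygen-bearing carbons. The change drawn is an addition of a small carbon radical to a carbon of a six-membered aromatic ring. In the drawn product C8 is bonded to C3, which also keeps its hydrogen. There C7 carries the hydroxyl group, C1 carries one of the ring oxygens and is drawn as the radical carbon. C1-C3 and C3-C7 each drop to a single bond.

The forecaster reasoned that the cost should come mainly from the ring's partial loss of aromatic character. It argued that the new bond would offset that cost. The forecaster judged that the substituents should change the barrier of addition to plain benzene only slightly. It reasoned that the methyl radical would be only weakly nucleophilic and would find no strong polar help in the ring. It thought that the oxygen on C1 might give some lone-pair stabilization to the developing radical. It assumed that the chromanyl substituent and the extended ring would add polarizability. It assumed that dispersion attraction between the radical and the large substrate would also reduce the barrier. It concluded that the barrier should lie slightly below or near the value for benzene. The forecaster pictured an early transition state for a clearly exothermic addition. It expected C3-C8 to stay long there, far from its final length.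

Values are gas-phase electronic energy, counted from the separate molecules. Geometries and energies were computed with a neural network potential, OrbMol v2.

For this step the calculation gives a barrier that comes to 8.2 kcal/mol. The blind guess of 7.5 kcal/mol for the barrier lay 0.7 kcal/mol too low. The overall balance is a -17.6 kcal/mol reaction energy between the separate, relaxed molecules of the two sides. The barrier rests on one initial conformer.

Now the geometry. The two ring bonds at C3 stand as C1-C3 at 1.37 Å at the start of the path and C3-C7 at 1.40 Å at the path's reactant end. Next come C1-C3 at 1.39 Å at the saddle and C3-C7 at 1.43 Å in the transition state. Then come C1-C3 at 1.48 Å in the path's last minimum, C3-C7 at 1.51 Å at the path's product end and C3-C8 at 1.54 Å at the product end of the path.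

The second half of the question concerns the new bond, and the optimised structure has C3-C8 at 2.18 Å in the transition structure. The forecast of 2.31 Å for C3-C8 came out 0.13 Å too long. The potential mimics ωB97M-V/def2-TZVPD. A correction fitted to DFT on like steps raised the energy of the separated reactants by four tenths of a kcal/mol.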